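Take `CCC(C)(C)[C:5]#[CH:1].C[B:8](Cl)[Cl:6]>>CCC(C)(C)/[C:5](=[CH:1]/[Cl:6])[B:8](C)Cl`: C5-B8 forms, C1-Cl6 forms and B8-Cl6 breaks. The step drawn here, read from left to right, is a haloboration of an alkyne, boron and the halogen adding to one side over four centres. Partner A is `[CH:1]#[C:5]C(C)(C)CC`, which bears C1 and C5, and partner B is `C[B:8](Cl)[Cl:6]`, which bears Cl6 and B8.

Now look at what sits on the reacting atoms. C1 is the terminal alkyne carbon and carries a hydrogen, which stays there in the product. C5 carries a quaternary carbon with two methyl groups and an ethyl group. B8 holds a methyl group and two chlorines, and of those two, Cl6 is the one that ends up on C1. The other chlorine and the methyl group stay on boron. In the product as drawn, C1 and C5 are joined by a double bond.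

What is open? Does anything sit between the two ends of this step? Does boron reach carbon in the same stretch of the path in which the chlorine crosses over? Take the intermediate question now. The path runs in one stage.

So there is one saddle point to examine. How long are the three bonds there? The optimised structure has 1.73 Å for C5-B8 and 2.43 Å for C1-Cl6 and 1.97 Å for B8-Cl6 at the transition state. For comparison, the starting molecule has a B8-Cl6 distance of 1.77 Å at the reactant end of the path. At the other end you find a C5-B8 distance of 1.57 Å at the product end of the path and a C1-Cl6 distance of 1.76 Å.

Now you need a common scale for the bonds. By bond order is meant the Wiberg bond order in the IAO basis, by charge the IAO charge, at B3LYP-D3(BJ)/def2-SVP. Which of the bonds has come the furthest? C5-B8 has made 64% of its change in bond order at the transition state, and C1-Cl6 has made 24% of its change in bond order. For the bond that breaks, B8-Cl6 has made 37% of its change in bond order. And what about the link between the two alkyne carbons? There you have C5-C1 with a bond order of 2.19. As for the sequence, along the path C1-Cl6 lags behind C5-B8. Also, along the path C1-Cl6 and B8-Cl6 change together. Where does this structure lie between reactant and product? The saddle point is central, and the three forming and breaking bonds have made 42% of their change in bond order on average at the transition state.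

Which direction of electron flow has the narrower orbital gap? The gap from the HOMO of partner B to the LUMO of partner A at B3LYP-D3(BJ)/def2-SVP, 9.7 eV, is larger than the gap from the HOMO of partner A to the LUMO of partner B at B3LYP-D3(BJ)/def2-SVP, 6.1 eV.

How high is the climb? Unless something else is named, barriers are counted from the separated molecules and given in enthalpy, in the gas phase, at ωB97M-V/def2-TZVP//B3LYP-D3(BJ)/def2-SVP. On that footing, the calculation gives a 19.6 kcal/mol barrier in enthalpy above the separated molecules at ωB97M-V/def2-TZVP//B3LYP-D3(BJ)/def2-SVP in the gas phase.

What does it cost to bend each partner into shape, and what comes back from their contact? The 17.6 kcal/mol of electronic energy to distort partner A, the 30.5 kcal/mol of electronic energy to distort partner B and the electronic interaction energy of -32.9 kcal/mol between them add up to the barrier of 15.2 kcal/mol in electronic energy above the separated molecules at B3LYP-D3(BJ)/def2-SVP in the gas phase.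

Where does the step end? The two sides are separated by a reaction energy that comes to -9.7 kcal/mol in enthalpy between the separate, relaxed molecules of the two sides at ωB97M-V/def2-TZVP//B3LYP-D3(BJ)/def2-SVP in the gas phase.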